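`CC(=O)/[CH:1]=[N+:8](/C)[O-:4].C[C:3]#[C:5]C1OCCO1`

Let us begin with C1-C3 and O4-C5, the two bonds you have to make in this reaction: `CC(=O)/[CH:1]=[N+:8](/C)[O-:4].C[C:3]#[C:5]C1OCCO1>>CC(=O)[C@@H:1]1[N:8](C)[O:4][C:5](C2OCCO2)=[C:3]1C`. The step drawn here, read from left to right, is a 1,3-dipolar cycloaddition of a nitrone to an alkyne. And what has to break? The drawing shows no bond lost outright: C1-N8 drops to a single bond, and C3-C5 passes from triple to double. Who are the partners? On the left you have the nitrone. C1 carries one hydrogen and an acetyl group and is double-bonded to N8. N8 carries a methyl group and the formal positive charge, and it is bonded to O4, which carries the formal negative charge. On the right you have the alkyne, whose triple bond joins C3 and C5. What sits on those two carbons? C3 carries a methyl group. C5 carries a ring of five atoms, two oxygens and three carbons, attached through the ring carbon that stands between the two oxygens. Which end goes to which? You join C1 to C3, the carbon with the methyl group, and O4 to C5, the carbon with the ring on it. What do you get? A new ring of five atoms closes through C1, N8, O4, C5 and C3, with both formal charges gone, and C1 is now a stereocentre, still bearing its hydrogen and acetyl group. Gas phase, electronic energies, barriers from the complex of the two partners; the geometries come from B3LYP-D3(BJ)/def2-SVP. From B3LYP/def2-SVP to B3LYP-D3(BJ)/def2-SVP this step's barrier goes from 20.2 kcal/mol to 17.0 kcal/mol: by -3.2 kcal/mol. Its class, 55 steps computed alike, has a median of -1.9 kcal/mol for that change, with eight of ten from -3.0 kcal/mol to -0.6 kcal/mol: this step lies under the lower end of that span. Take the barrier at B3LYP/def2-SVP of a next step computed alike and add the median of its class; the barrier at B3LYP-D3(BJ)/def2-SVP should lie within 1.3 kcal/mol of that: of the steps counted, eight of ten or more bear that out. With no median added, this step's two barriers, 20.2 kcal/mol and 17.0 kcal/mol, are 3.2 kcal/mol apart; the sum comes to 18.3 kcal/mol with the median, 1.3 kcal/mol away: within the allowance; the allowance is the greater distance from the median to an end of the span, so a step past the end nearer the median may still lie within it. This step is one of the 55 steps counted.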